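`O=C[C@@H:8]1[CH2:1][C:2](c2ccccc2)=[N:6]1`

The bonds to settle are C1-C8, C1-C2, N6-C8 and C2-N6, and this is the reaction that carries them: `O=C[C@@H:8]1[CH2:1][C:2](c2ccccc2)=[N:6]1>>O=C/[CH:8]=[N:6]\[C:2](c1ccccc1)=[CH2:1]`. The reactant is a four-membered ring of three carbons and one nitrogen. Going round it, C8 is joined to C1, C1 to C2, C2 to N6 by a double bond, and N6 back to C8. The product is an open chain: the methylene end C1 is doubly bonded to C2, C2 is singly bonded to N6, N6 is doubly bonded to C8, and C8 carries the aldehyde group. As drawn, from left to right, this step is a four-electron ring opening of a 1-azetine.

Reading across the arrow, C1-C8 breaks. That is the one bond to go, and no new bond forms between atoms that were apart: the same four atoms stay linked in the sequence C1, C2, N6, C8, now as a chain with two open ends. C1-C2 rises to a double bond. N6-C8 rises to a double bond. C2-N6 drops to a single bond. The ring carried one double bond among these atoms, at C2-N6, and the chain carries two, at C1-C2 and N6-C8, joined through C2-N6.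

Now the groups at the reacting atoms. C8, one end of the breaking bond, bears the aldehyde group and one hydrogen. It is drawn with a defined configuration in the reactant, and in the product that stereocentre is gone, with C8 doubly bonded to N6. C1, the other end of the breaking bond, bears two hydrogens and no other group. C2, next to C1, bears the phenyl group on both sides of the arrow. N6 bears no group at all: its neighbours are C2 and C8, in ring and chain alike. The carbon-oxygen double bond of the aldehyde and the phenyl ring stand unchanged as drawn on both sides. In the transition state of this step, the aldehyde's carbonyl group is s-cis to the forming N6-C8 double bond.

At B3LYP-D3(BJ)/def2-SVP in the gas phase: electronic energies, counted from the minimum at the reactant end of the path; a bond's progress is the share made of its change in Wiberg bond order between the path's two ends. This step's barrier is 31.4 kcal/mol and its reaction energy +3.0 kcal/mol. The saddle point has C1-C8 at 2.15 Å (bond order 0.50). The 284 steps of its class, computed alike, have a median of 46% for how far the breaking bond has come at the saddle point, and eight of ten lie between 44% and 50%; here it is 51%: this step lies at the upper edge of that span, within a point of its end. Up to a reaction energy of -6.2 kcal/mol, their median, these steps make up the more downhill half, with saddle points at a median of 45%; the other half at 47%: in this class the bonds have come less far at the saddle points of the more downhill steps; this step is of the less downhill half. Its class beside two others computed alike, in the order of their median reaction energies; each gives that median and the median of how far the bonds have come at the saddle points: 258 steps of the kind a 1,3-dipolar cycloaddition of an azomethine ylide to an alkene: -43.0 kcal/mol, 27%; 142 steps of the kind a loss of carbon dioxide from a beta-lactone ([2+2] cycloreversion to an alkene): -14.7 kcal/mol, 59%; this step's own class, 284 steps: -6.2 kcal/mol, 46%. In this step's class the bonds have come within 4 points of the class's median in eight of ten or more of the steps: so much to allow for on a next step of the class; less far the more downhill that next step is.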